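`C[C:5]#[CH:7].c1cncc([S:3][OH:4])c1>>C/[CH:5]=[CH:7]/[S@@:3](c1cccnc1)=[O:4]`

`C[C:5]#[CH:7].C1CCC([S:3][OH:4])C1>>C/[CH:5]=[CH:7]/[S@:3](C1CCCC1)=[O:4]`

The two reactions shown share their class: either one, taken from left to right as drawn, is a syn addition of a sulfenic acid to an alkyne over five centres, giving the vinyl sulfoxide.

The single change between the two reactions is the group on S3: a 3-pyridyl group in the 3-pyridyl member, a cyclopentyl group in the cyclopentyl member. The 3-pyridyl group is a six-membered ring with one nitrogen atom, and the cyclopentyl group is a five-membered ring of carbon atoms. In each member the left-hand side holds two molecules: propyne, whose triple bond joins C5, the carbon bearing the methyl group, to the end carbon C7, and the sulfenic acid, in which S3 is bonded to O4 and O4 carries H4. The right-hand side of each member is one molecule, the vinyl sulfoxide. It has two new bonds, C5-H4 and C7-S3, and O4-H4 is lost. C5-C7 is drawn triple on the left-hand side and double on the right-hand side, and the sulfur-oxygen bond is drawn single on the left-hand side and double on the right-hand side. The changed group sits directly on S3 on both sides, so it stands on an atom whose bonds change. A ring carbon makes that attachment in both members, and in the 3-pyridyl member the ring nitrogen is two bonds from that carbon.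

Right-hand side less left-hand side, taken between the separate, relaxed molecules of the two sides: that is either member's reaction energy; the same structures, optimised at B3LYP-D3(BJ)/def2-SVP, are used for both kinds of energy, and the harmonic frequencies come from that level; the level B3LYP-D3(BJ)/def2-SVP and the gas phase are common to the four reaction energies; a difference of 1.0 kcal/mol or less is too close to call; above that, the lower reaction energy is the more negative or less positive one; a molecule's zero-point-corrected energy takes in, beside the electronic energy, the energy that its harmonic vibrations keep at absolute zero.

In electronic energy the reaction energy of the 3-pyridyl member is -23.0 kcal/mol and that of the cyclopentyl member -27.7 kcal/mol; the two differ by 4.7 kcal/mol, with the cyclopentyl member the lower.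

Taken in the zero-point-corrected energy, the reaction energy is -20.1 kcal/mol in the 3-pyridyl member's case and -24.7 kcal/mol in the cyclopentyl member's; the difference comes to 4.6 kcal/mol, and the lower value belongs to the cyclopentyl member.

The difference, the cyclopentyl member's reaction energy less the 3-pyridyl member's, is itself a reaction energy: that of a formal exchange, the cyclopentyl member's reaction run forwards and the 3-pyridyl member's run backwards.

As the kind of energy changes, the 3-pyridyl member's reaction energy shifts by +2.9 kcal/mol, the cyclopentyl member's by +3.0 kcal/mol; the difference reads -4.7 kcal/mol in electronic energy and -4.6 kcal/mol in the zero-point-corrected energy and so changes by 0.1 kcal/mol.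

For this class the count runs over 217 pairs, which draw on 172 reactions: one reaction energy shifts by 2.9 kcal/mol and a pair's difference by 0.1 kcal/mol (median sizes); in eight pairs out of ten the difference changes by 0.2 kcal/mol at most; for the 144 pairs that can be ranked in electronic energy, the ranking in the zero-point-corrected energy is the same in 143, reversed in none and too close to call in 1; that count includes this pair.

Looking ahead to the next pair of this class, the difference in electronic energy is kept as the estimate in the zero-point-corrected energy, with 0.2 kcal/mol either way covering eight cases out of ten; the lower member stays the lower in 143 of 144 pairs that can be ranked; single reaction energies are shifted at least twice as much, 2.9 kcal/mol against 0.1 kcal/mol in the median; what is measured is the change of the kind of energy, not the error of the harmonic treatment.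

The rule, applied to this pair, misses by 0.1 kcal/mol, within the 0.2 kcal/mol allowed; the cyclopentyl member stays the lower member, in electronic energy and in the zero-point-corrected energy.

How often such an estimate holds was counted on some computed cases of the class; for further cases it may hold less often.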